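`CC(C)/[CH:8]=[S+:3]/[O-:6].Clc1cccc([CH:1]=[CH2:2])c1>>CC(C)[C@H:8]1[S:3][O:6][C@@H:1](c2cccc(Cl)c2)[CH2:2]1`

`CC(C)/[CH:8]=[S+:3]/[O-:6].C1CC1[CH:1]=[CH2:2]>>CC(C)[C@@H:8]1[S:3][O:6][C@H:1](C2CC2)[CH2:2]1`

Each of the two reactions drawn here, read from left to right, is a 1,3-dipolar cycloaddition of a sulfine (a thiocarbonyl oxide) to an alkene.

The single change between the two structures is the group on C1: the 3-chlorophenyl member has a benzene ring with a chlorine atom meta to the point of attachment, and the cyclopropyl member has a three-membered carbon ring. The sulfine is the same molecule in each reaction: C8 carries a hydrogen and an isopropyl group and is double-bonded to S3, with a formal positive charge on S3 and a formal negative charge on O6. The partner is a monosubstituted alkene: C1 holds the varied group and one hydrogen, and C2 is the terminal methylene end. In both reactions two bonds form, C8-C2 and O6-C1, and none breaks as drawn. C8-S3 drops to a single bond, and C2-C1 drops to a single bond. The varied group sits directly on C1, a reacting atom that gains the bond to O6 and stays attached to the group. Each product is a neutral five-membered ring running C8, S3, O6, C1, C2, with sulfur and oxygen adjacent. The isopropyl group stands on C8, the varied group stands on C1, and C2 is the ring methylene between them. C8 and C1 are stereocentres in each product as drawn.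

Two barriers that lie 1.0 kcal/mol or less apart count as too close to call; the energies at both levels rest on the geometries optimised at B3LYP-D3(BJ)/def2-SVP; every barrier below is an electronic energy in the gas phase; both members' barriers are counted from the separated molecules. Each member's transition state is the endo one; the exo paths are not compared here.

The 3-chlorophenyl member's barrier stands at 3.5 kcal/mol and the cyclopropyl member's at 8.1 kcal/mol at B3LYP-D3(BJ)/def2-SVP; the 3-chlorophenyl member's is the lower by 4.6 kcal/mol.

At B3LYP-D3(BJ)/def2-TZVP the barrier is 11.7 kcal/mol for the 3-chlorophenyl member and 17.3 kcal/mol for the cyclopropyl member, a gap of 5.6 kcal/mol with the 3-chlorophenyl member as the lower.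

With the change of level the 3-chlorophenyl member's barrier moves by +8.2 kcal/mol and the cyclopropyl member's by +9.2 kcal/mol; taken as the cyclopropyl member's barrier less the 3-chlorophenyl member's, the gap is +4.6 kcal/mol at B3LYP-D3(BJ)/def2-SVP and +5.6 kcal/mol at B3LYP-D3(BJ)/def2-TZVP, a move of 1.0 kcal/mol.

Taking the counted pairs of the class together, 436 pairs of 356 reactions, 9.1 kcal/mol is the median size of a barrier's move and 0.9 kcal/mol that of a gap's; eight of ten gaps move by 1.5 kcal/mol or less; counted over the 297 pairs whose gap is called at B3LYP-D3(BJ)/def2-SVP: the same order at B3LYP-D3(BJ)/def2-TZVP in 243, the other order in none, too close to call in 54; the count takes in this pair too.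

For a further pair of this class, take the gap at B3LYP-D3(BJ)/def2-SVP as the estimate of the gap at B3LYP-D3(BJ)/def2-TZVP, usually to within 1.5 kcal/mol; a single barrier is another matter: its median move, 9.1 kcal/mol, is at least twice the gap's, 0.9 kcal/mol; these numbers leave aside how near either level comes to the truth.

This pair's gap moves by 1.0 kcal/mol, within the allowance of 1.5 kcal/mol; and the order stands: the lower barrier is the 3-chlorophenyl member's at B3LYP-D3(BJ)/def2-SVP and at B3LYP-D3(BJ)/def2-TZVP.

How often such an estimate holds was counted on some computed cases of the class; for further cases it may hold less often.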